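`C[S@@:2](=[O:4])[C@:1](C)(c1ccccc1)[CH3:7]`

How high is the barrier of the step drawn below, and what exactly does that number count?

In `C[S@@](=O)C(C)(C)c1ccccc1` the sulfur S2 carries a methyl group and the oxygen O4, and its other neighbour is C1. C1 is a quaternary carbon bearing a phenyl group and two methyl groups. One of these methyl groups is C7, and C7 carries H7. The reaction as drawn is `C[S@@:2](=[O:4])[C@:1](C)(c1ccccc1)[CH3:7]>>C[S:2][OH:4].C[C:1](c1ccccc1)=[CH2:7]`.

The step drawn here, read from left to right, is a sulfoxide syn elimination.

Reading the two sides against each other, H7-O4 forms, H7-C7 breaks, C1-S2 breaks, S2-O4 drops to a single bond, and C7-C1 rises to a double bond.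

The forecaster reasoned that a cyclic arrangement of S2, O4, H7, C7 and C1 should make the transfer of H7 easy. It thought that the phenyl group should lower the energy of the forming double bond. It also expected the tertiary centre to weaken C1-S2. The forecaster concluded that the barrier should sit below that of an unbranched sulfoxide. For the reaction energy, one would expect a strong oxygen-hydrogen bond and a conjugated alkene to offset the sulfur-carbon and carbon-hydrogen bonds that are lost. The forecaster judged that the reaction should be endothermic in electronic energy.

The level is ωB97M-V/def2-TZVP//B3LYP-D3(BJ)/def2-SVP in the gas phase and the energies are given in electronic energy, unless something else is named; a barrier is counted from the reactant at its lowest located minimum.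

For the saddle point, the calculation gives a barrier in electronic energy above the reactant at its lowest located minimum at ωB97M-V/def2-TZVP//B3LYP-D3(BJ)/def2-SVP in the gas phase that comes to 34.3 kcal/mol.

The blind forecast of 25.0 kcal/mol for the barrier in electronic energy above the reactant at its lowest located minimum at ωB97M-V/def2-TZVP//B3LYP-D3(BJ)/def2-SVP in the gas phase was 9.3 kcal/mol too low.

The first correction brings a barrier in electronic energy with zero-point energy above the reactant at its lowest located minimum at ωB97M-V/def2-TZVP//B3LYP-D3(BJ)/def2-SVP in the gas phase that comes to 30.6 kcal/mol. The enthalpy of activation is the heat content of the saddle point minus that of the reactant at constant pressure, with vibrational and thermal terms included. This kind of energy comes with a barrier in enthalpy above the reactant at its lowest located minimum at ωB97M-V/def2-TZVP//B3LYP-D3(BJ)/def2-SVP in the gas phase that comes to 30.5 kcal/mol. Next stands a barrier in free energy (harmonic, 1 atm) above the reactant at its lowest located minimum at ωB97M-V/def2-TZVP//B3LYP-D3(BJ)/def2-SVP in the gas phase that comes to 30.2 kcal/mol. The treatment of the low modes brings a barrier in free energy (low modes after Grimme, 1 atm) above the reactant at its lowest located minimum at ωB97M-V/def2-TZVP//B3LYP-D3(BJ)/def2-SVP in the gas phase that comes to 30.4 kcal/mol. A change of standard state gives a barrier in free energy (harmonic, 1 M) above the reactant at its lowest located minimum at ωB97M-V/def2-TZVP//B3LYP-D3(BJ)/def2-SVP in the gas phase that comes to 30.2 kcal/mol and a barrier in free energy (low modes after Grimme, 1 M) above the reactant at its lowest located minimum at ωB97M-V/def2-TZVP//B3LYP-D3(BJ)/def2-SVP in the gas phase that comes to 30.4 kcal/mol.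

What remains is the starting point of the count. A second zero stands beside the first, and there the calculation has a barrier in electronic energy above the minimum at the reactant end of the path at ωB97M-V/def2-TZVP//B3LYP-D3(BJ)/def2-SVP in the gas phase that comes to 34.3 kcal/mol.

The step leads to the sulfur product `CSO` and the alkene `C=C(C)c1ccccc1`. The path has a reaction energy in electronic energy between the minima at the two ends of the path at B3LYP-D3(BJ)/def2-SVP in the gas phase that comes to 1.7 kcal/mol. It also has a reaction energy in electronic energy between the minima at the two ends of the path at ωB97M-V/def2-TZVP//B3LYP-D3(BJ)/def2-SVP in the gas phase that comes to 10.5 kcal/mol. The step shows a reaction energy in electronic energy between the separate, relaxed molecules of the two sides at ωB97M-V/def2-TZVP//B3LYP-D3(BJ)/def2-SVP in the gas phase that comes to 18.7 kcal/mol.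

The blind forecast of 5.0 kcal/mol for the reaction energy in electronic energy between the separate, relaxed molecules of the two sides at ωB97M-V/def2-TZVP//B3LYP-D3(BJ)/def2-SVP in the gas phase was 13.7 kcal/mol too low.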